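`[CH:7]#[N+:1][CH2-:2].C[C:4](C1CC1)=[CH2:8]`

Two bonds have to be made: C7-C4 forms and C2-C8 forms. No bond is marked as breaking. The partners are `[CH:7]#[N+:1][CH2-:2]`, which carries a formal positive charge on N1 and a formal negative charge on C2, and the alkene `C[C:4](C1CC1)=[CH2:8]`, whose C4 bears a methyl group and a cyclopropyl group while C8 is a plain methylene end. C7 and C2 are the two ends of the three-atom unit, joined through N1. C4 and C8 are joined to each other, so a ring closes. In the product `C[C@@:4]1(C2CC2)[CH:7]=[N:1][CH2:2][CH2:8]1` that ring has five members. C4-C8 drops to a single bond, and C7-N1 drops from a triple to a double bond.

What has to be known before any height is quoted? The convention, and where the geometries come from. The saddle point and the minima on both sides were optimised at B3LYP-D3(BJ)/def2-SVP in the gas phase; each further level is a single point on those structures. For the energies: unless something else is named, an energy here is an electronic energy at B3LYP-D3(BJ)/def2-SVP in the gas phase, and a barrier is counted from the separated molecules.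

How far does the barrier of this one step depend on the level that is named beside it? What does each change of level do to it? I take the levels by name, one after another, always starting from the geometry's own level.

In electronic energy in the gas phase, the change from B3LYP-D3(BJ)/def2-SVP to B3LYP/6-31G(d)//B3LYP-D3(BJ)/def2-SVP raises the barrier, counted from the separated molecules, by 5.3 kcal/mol. Next, in electronic energy in the gas phase, the change from B3LYP-D3(BJ)/def2-SVP to M06-2X/6-31G(d)//B3LYP-D3(BJ)/def2-SVP moves the barrier, counted from the separated molecules, by 0.3 kcal/mol, which counts as about the same. With the other basis set under that name, in electronic energy in the gas phase, the change from B3LYP-D3(BJ)/def2-SVP to M06-2X/def2-TZVP//B3LYP-D3(BJ)/def2-SVP raises the barrier, counted from the separated molecules, by 3.2 kcal/mol. Then come the two remaining levels: in electronic energy in the gas phase, the change from B3LYP-D3(BJ)/def2-SVP to ωB97X-D/def2-SVP//B3LYP-D3(BJ)/def2-SVP raises the barrier, counted from the separated molecules, by 2.4 kcal/mol. Finally, in electronic energy in the gas phase, the change from B3LYP-D3(BJ)/def2-SVP to ωB97M-V/def2-TZVP//B3LYP-D3(BJ)/def2-SVP raises the barrier, counted from the separated molecules, by 2.7 kcal/mol.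

A shift alone tells a sceptic nothing about the height itself. How high, then, is the saddle point at each level? The geometry's own level has a barrier in electronic energy above the separated molecules at B3LYP-D3(BJ)/def2-SVP in the gas phase that comes to 6.9 kcal/mol. The single points follow in the order used above. The calculation finds a barrier in electronic energy above the separated molecules at B3LYP/6-31G(d)//B3LYP-D3(BJ)/def2-SVP in the gas phase that comes to 12.3 kcal/mol. Then there is a barrier in electronic energy above the separated molecules at M06-2X/6-31G(d)//B3LYP-D3(BJ)/def2-SVP in the gas phase that comes to 7.3 kcal/mol. After it stands a barrier in electronic energy above the separated molecules at M06-2X/def2-TZVP//B3LYP-D3(BJ)/def2-SVP in the gas phase that comes to 10.1 kcal/mol. The computed value that comes next is a barrier in electronic energy above the separated molecules at ωB97X-D/def2-SVP//B3LYP-D3(BJ)/def2-SVP in the gas phase that comes to 9.3 kcal/mol. The series ends with a barrier in electronic energy above the separated molecules at ωB97M-V/def2-TZVP//B3LYP-D3(BJ)/def2-SVP in the gas phase that comes to 9.7 kcal/mol.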